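`[CH2:4]=[CH2:5].CO[N:1]=[N+:6]=[N-:3]`

Look at the two molecules before anything else. The alkene `C=C` is as plain as an alkene gets: C4 and C5 are both methylene ends, each carrying only hydrogens. Its partner `CO[N:1]=[N+:6]=[N-:3]` is a chain of three nitrogens, N1, N6 and N3. What sits on N1? A methoxy group, bound through its oxygen. N6 in the middle is drawn with the positive formal charge, and terminal N3 with the negative one.

Now read the product, `CO[N:1]1[CH2:5][CH2:4][N:3]=[N:6]1`. The ring as drawn has five members, and N1 still holds its methoxy group. Which bonds are new? C4-N3 forms and C5-N1 forms, one at each end of the nitrogen chain. C5-C4 drops to a single bond, and so does N1-N6. The whole change, with labels, is `[CH2:4]=[CH2:5].CO[N:1]=[N+:6]=[N-:3]>>CO[N:1]1[N:6]=[N:3][CH2:4][CH2:5]1`. At the saddle point the reacting atoms make up a ring of five atoms.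

You now need a convention for the energies, and it is this: unless something else is named, an energy here is an electronic energy at B3LYP-D3(BJ)/def2-SVP in the gas phase, and a barrier is counted from the separated molecules. The geometries were optimised at B3LYP-D3(BJ)/def2-SVP, and every other level is a single point on them.

How high is the barrier at the geometry's own level? And how does the number move when the level changes? The calculation starts us off with a barrier in electronic energy above the separated molecules at B3LYP-D3(BJ)/def2-SVP in the gas phase that comes to 9.2 kcal/mol.

Take the next name in turn. The single points yield a barrier in electronic energy above the separated molecules at M06-2X/def2-TZVP//B3LYP-D3(BJ)/def2-SVP in the gas phase that comes to 16.3 kcal/mol. As for the shift, set against B3LYP-D3(BJ)/def2-SVP, M06-2X/def2-TZVP//B3LYP-D3(BJ)/def2-SVP raises the barrier, counted from the separated molecules, by 7.2 kcal/mol, both in electronic energy in the gas phase.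

Then comes the remaining name. Here you find a barrier in electronic energy above the separated molecules at ωB97M-V/def2-TZVP//B3LYP-D3(BJ)/def2-SVP in the gas phase that comes to 14.7 kcal/mol. Set against B3LYP-D3(BJ)/def2-SVP, ωB97M-V/def2-TZVP//B3LYP-D3(BJ)/def2-SVP raises the barrier, counted from the separated molecules, by 5.6 kcal/mol, both in electronic energy in the gas phase.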